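Let us begin at the reactant end of the path, before any bond has started to change. You have two molecules side by side, and the step as drawn runs `CC(=O)[C:3]#[N+:1][S-:8].CCN(C)[C:4]#[N:9]>>CCN(C)[c:4]1[s:8][n:1][c:3](C(C)=O)[n:9]1`.

As drawn, from left to right, this step is a 1,3-dipolar cycloaddition of a nitrile sulfide to a nitrile.

What do you see on the left? Take the sulfur-bearing molecule, `CC(=O)[C:3]#[N+:1][S-:8]`, and read it from its sulfur end. S8 carries the formal negative charge and is bonded to N1 alone. N1 carries the formal positive charge and has no group of its own, only its links to S8 and C3. C3 is joined to N1 by a triple bond. And what sits on C3? An acetyl group: its carbonyl carbon is bonded directly to C3, and that carbon also holds the carbonyl oxygen and a methyl group.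

Now the other molecule, `CCN(C)[C:4]#[N:9]`. Here C4 is joined to N9 by a triple bond, and N9 is a terminal atom that carries nothing further. On C4 sits an amino nitrogen, which holds an ethyl group and a methyl group, so that nitrogen has no hydrogen on it. None of the four atoms C3, N9, S8 and C4 has a hydrogen either.

Which atoms have to meet? Look at the right-hand side, `CCN(C)[c:4]1[n:9][c:3](C(C)=O)[n:1][s:8]1`. This product holds one five-membered ring, made of one sulfur, two nitrogens and two carbons. Walk round it: from C4 to S8, from S8 to N1, from N1 to C3, from C3 to N9, and from N9 back to C4. The link between S8 and N1 is already there on the left, so you need two new bonds. C3-N9 forms at one end of the sulfur-bearing molecule, and S8-C4 forms at the other. No bond breaks. C3-N1 and N9-C4 are drawn triple on the left, and on the right each is a bond of the ring. The formal charges on N1 and S8 are gone from the product as drawn. The acetyl group stays on C3, now between N1 and N9 in the ring, and the amino group stays on C4, between S8 and N9.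

So how far along have C3-N9 and S8-C4 come at the saddle point?

Counted from the complex of the two partners, the energies are electronic, at B3LYP-D3(BJ)/def2-SVP in the gas phase; how far a bond has come is measured by the share made of its change in Wiberg bond order from end to end of the path. The barrier comes to 11.9 kcal/mol, the reaction energy to -50.3 kcal/mol. The saddle point has C3-N9 at 2.02 Å (bond order 0.31) and S8-C4 at 2.90 Å (bond order 0.16). At the saddle point the two forming bonds have come 20% of their way on the mean; its class, 55 steps computed alike, has a median of 20%, with eight of ten from 17% to 22%: this step lies inside that span. Of these steps the half with a reaction energy of -51.7 kcal/mol or under has its saddle points at a median of 18%, the other half at 21%: in this class the bonds have come less far at the saddle points of the more downhill steps; this step is of the less downhill half. Over 154 classes computed alike the classes' saddle points lie at a median of 26% in the most downhill third of the classes, by their median reaction energies (-108.0 kcal/mol to -35.0 kcal/mol), of 39% in the middle third and of 51% in the third at the uphill end (-10.0 kcal/mol to +38.3 kcal/mol); this step's class, at -51.7 kcal/mol, stands in the first third; for related steps textbooks know this direction, the more downhill the earlier the saddle point, as the Hammond postulate. In this step's class the bonds have come within 3 points of the class's median in eight of ten or more of the steps: so much to allow for on a next step of the class; less far the more downhill that next step is.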